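`C[C:3]([CH3:1])=[CH:4][CH-:10][N+:9]#[C:5]C#N>>C[C:3](=[CH2:1])/[CH:4]=[CH:10]\[N:9]=[CH:5]\C#N`

`C[C:3]([CH3:1])=[CH:4][CH-:10][N+:9]#[C:5]C1OCCO1>>C[C:3](=[CH2:1])/[CH:4]=[CH:10]\[N:9]=[CH:5]\C1OCCO1`

Each of the two reactions drawn here, read from left to right, is a [1,6] shift of hydrogen from a methyl group, cis to the dipole on the far carbon of the vinyl group, to the nitrile carbon of a C-vinyl nitrile ylide, giving a 2-azatriene.

What stays the same in the cyano member and the 1,3-dioxolan-2-yl member is the whole reacting chain. C3 carries two methyl groups, and one of them is C1, the carbon that holds H1, the hydrogen that shifts. C3 is double-bonded to C4, and C4 is joined to C10, the negatively charged carbon. C10 is bonded to the positively charged N9, and N9 is triply bonded to C5. In both reactions, one bond forms and one breaks: H1-C5 forms and H1-C1 breaks. As drawn, C1-C3 rises to a double bond, C4-C10 rises to a double bond and C3-C4 drops to a single bond. The triple bond at N9 is drawn double in the product, and the two formal charges are gone. The one group that is changed sits on C5, the atom that gains H1. It is a cyano group in the cyano member. In the 1,3-dioxolan-2-yl member it is a five-membered ring with two oxygen atoms, attached through the ring carbon between them. Each product is an open chain with three double bonds along it, and its C5 bears the former H1 and the changed group.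

Gaps of 1.0 kcal/mol or less are left uncalled; each structure is optimised at B3LYP-D3(BJ)/def2-SVP, and the harmonic frequencies are computed on it at the same level; the two barriers have the same kind of zero: the reactant at its lowest located minimum; all barriers here come from one level, B3LYP-D3(BJ)/def2-SVP, in the gas phase; a free energy here means 298.15 K and an ideal gas at 1 atm for every molecule.

The barriers in electronic energy are 13.5 kcal/mol for the cyano member and 13.6 kcal/mol for the 1,3-dioxolan-2-yl member: the two lie 0.1 kcal/mol apart, too close to call.

The cyano member comes to a barrier of 12.3 kcal/mol in free energy, the 1,3-dioxolan-2-yl member to one of 13.7 kcal/mol; the cyano member's is the lower by 1.4 kcal/mol.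

The barriers move by -1.2 kcal/mol for the cyano member and by +0.1 kcal/mol for the 1,3-dioxolan-2-yl member between electronic energy and free energy: the gap (the 1,3-dioxolan-2-yl member's barrier less the cyano member's) goes from +0.1 kcal/mol to +1.4 kcal/mol and so moves by 1.3 kcal/mol.

With 123 pairs of 113 reactions of this class counted, a gap moves by 0.3 kcal/mol in the median where a barrier moves by 0.7 kcal/mol (sizes alone), and by 0.8 kcal/mol or less in eight pairs of ten; of the 40 pairs whose gap is called in electronic energy, the order in free energy is the same in 30, the reverse in none and too close to call in 10; this pair is one of those counted.

As for a further pair of this class, take the gap in electronic energy as the estimate of the gap in free energy, usually to within 0.8 kcal/mol; against a gap's 0.3 kcal/mol, a barrier's own median move is 0.7 kcal/mol: twice as much or more; none of these numbers says how accurate the harmonic treatment is.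

For this pair the gap's move is 1.3 kcal/mol: beyond the 0.8 kcal/mol that covers eight cases of ten; and an order that cannot be called in electronic energy is called in free energy: the lower barrier is the cyano member's.

How often such an estimate holds was counted on some computed cases of the class; for further cases it may hold less often.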